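In `[CH:8]#[N+:2][NH-:4].CCOC(=O)[C:9]#[CH:5]>>CCOC(=O)[c:9]1[cH:8][n:2][nH:4][cH:5]1` two bonds have to be made, C8-C9 and N4-C5, and no bond breaks.

The step drawn here, read from left to right, is a 1,3-dipolar cycloaddition of a nitrile imine to an alkyne.

The nitrile imine is `[CH:8]#[N+:2][NH-:4]`, the bare parent, with a hydrogen at each end of a chain of three atoms: C8, N2 and N4. C8 carries one hydrogen and is triple-bonded to N2. N2 carries a formal positive charge and no hydrogen, and a single bond links it to N4. N4 carries a formal negative charge and one hydrogen. The two ends of this chain, C8 and N4, are the atoms that take up new partners; N2 in the middle takes up none.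

The alkyne is `[CH:5]#[C:9]C(=O)OCC`, with its triple bond between C9 and C5. C9 carries the ethyl ester group, attached through the carbonyl carbon. C5 is the terminal carbon and carries one hydrogen. The atoms of the ester group lie outside the list of bonds that change.

The pairing is fixed by the labels: C8 bonds to the ester-bearing C9, and N4 bonds to the hydrogen-bearing C5. C8-N2 and C9-C5 are triple bonds on the left of the arrow and ring bonds on the right. At the transition state the reacting atoms C8, N2, N4, C5 and C9 form a ring of five atoms.

The product, `CCOC(=O)[c:9]1[cH:8][n:2][nH:4][cH:5]1`, is a five-membered pyrazole ring closed by the new bonds C8-C9 and N4-C5, with the two nitrogens adjacent. C9 now bears the ester group and bonding is complete at each reacting atom: C8 and C5 each bear one hydrogen, N4 bears its hydrogen, and the formal charges are gone.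

In this class two molecules meet at the saddle point; level, geometries and harmonic frequencies: B3LYP-D3(BJ)/def2-SVP, gas phase; both barriers count from the separated molecules.

The energy that vibrations keep at absolute zero, the zero-point energy, differs between starting point and saddle point: that difference is added.

This reaction's barrier: 2.7 kcal/mol in electronic energy, 3.7 kcal/mol with zero-point energy; the correction is +1.0 kcal/mol.

108 reactions counted for the class: a median correction of +0.8 kcal/mol, four in five between +0.5 kcal/mol and +1.1 kcal/mol.

Adding 0.8 kcal/mol to the electronic barrier of each of these reactions gave the one with zero-point energy to within 0.3 kcal/mol in at least four cases in five: the margin to keep.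

For this reaction the sum is 3.5 kcal/mol, the computed barrier 3.7 kcal/mol: a gap of 0.2 kcal/mol, inside the margin.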